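Let us look at what sits around the reacting atoms in `Fc1c[c:1]([N:6]=[N+:2]=[N-:5])[n:3]cn1>>Fc1c[c:1]2[n:6][n:2][n:5][n:3]2cn1`. The azide group stands on C1, next to the ring nitrogen N3. N6 is the azide nitrogen bonded to C1, N2 is the middle one and N5 is the terminal one. The six-membered ring holds a second nitrogen, and a fluorine sits on the carbon beside that second nitrogen. The drawn product has a five-membered ring fused to the six-membered one. The new bond is N3-N5, and no drawn bond breaks.

As drawn, from left to right, this step is an azide-tetrazole ring closure.

From these structures the forecaster reasoned that the barrier would depend on the cost of bending the azide and on the nucleophilicity of N3. It reasoned that the fluorine and the second ring nitrogen would pull electron density away from N3 and raise the barrier somewhat. The forecaster expected the electron-poor ring to make N5 a reasonable electrophile and so to offset part of that rise. For the end of the step, the forecaster reasoned that the new ring and the new sigma bond would be offset by the lost delocalization of the azide. It thought the fluorine would disfavour positive character on N3 and leave the closed form slightly favoured.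

How high is the climb? To keep our count clear, barriers are counted from the reactant at its lowest located minimum; unless something else is named they are given in electronic energy, in the gas phase, at ωB97M-V/def2-TZVP//B3LYP-D3(BJ)/def2-SVP. For this closure we write down a barrier in electronic energy above the reactant at its lowest located minimum at ωB97M-V/def2-TZVP//B3LYP-D3(BJ)/def2-SVP in the gas phase that comes to 22.0 kcal/mol. The blind forecast of 22.0 kcal/mol for the barrier in electronic energy above the reactant at its lowest located minimum at ωB97M-V/def2-TZVP//B3LYP-D3(BJ)/def2-SVP in the gas phase came out exactly right, which counts as a hit.

Now the starting point. A second zero is available to us, and from it we read a barrier in electronic energy above the minimum at the reactant end of the path at ωB97M-V/def2-TZVP//B3LYP-D3(BJ)/def2-SVP in the gas phase that comes to 21.9 kcal/mol.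

Next we hold the structures still and change the method. Keeping the structures of the saddle point and of the minima on both sides as B3LYP-D3(BJ)/def2-SVP gave them, the barrier in electronic energy above the reactant at its lowest located minimum in the gas phase is 22.6 kcal/mol at B3LYP-D3(BJ)/def2-SVP, 25.5 kcal/mol at M06-2X/def2-TZVP, 21.7 kcal/mol at PBE0-D3(BJ)/def2-TZVP, 23.1 kcal/mol at ωB97X-D/6-311+G(d,p) and 22.0 kcal/mol at ωB97M-V/def2-TZVP. Taking the shifts one pair at a time, in electronic energy in the gas phase, the change from B3LYP-D3(BJ)/def2-SVP to M06-2X/def2-TZVP//B3LYP-D3(BJ)/def2-SVP raises the barrier, counted from the reactant at its lowest located minimum, by 2.9 kcal/mol. For the next pair, in electronic energy in the gas phase, the change from B3LYP-D3(BJ)/def2-SVP to PBE0-D3(BJ)/def2-TZVP//B3LYP-D3(BJ)/def2-SVP moves the barrier, counted from the reactant at its lowest located minimum, by 0.9 kcal/mol, which counts as about the same. And for one more pair, in electronic energy in the gas phase, the change from B3LYP-D3(BJ)/def2-SVP to ωB97X-D/6-311+G(d,p)//B3LYP-D3(BJ)/def2-SVP moves the barrier, counted from the reactant at its lowest located minimum, by 0.5 kcal/mol, which counts as about the same.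

Last we surround the molecule with a continuum. With the first model on our board, going from the gas phase to a conductor-like polarizable continuum model of acetonitrile at B3LYP-D3(BJ)/def2-SVP, in electronic energy, moves the barrier, counted from the reactant at its lowest located minimum, by 0.9 kcal/mol, which counts as about the same. With a second model of that solvent, going from the gas phase to the SMD (solvation model based on density) continuum model of acetonitrile at B3LYP-D3(BJ)/def2-SVP, in electronic energy, lowers the barrier, counted from the reactant at its lowest located minimum, by 1.9 kcal/mol. Switching the solvent, going from the gas phase to a conductor-like polarizable continuum model of toluene at B3LYP-D3(BJ)/def2-SVP, in electronic energy, moves the barrier, counted from the reactant at its lowest located minimum, by 0.5 kcal/mol, which counts as about the same. And with its second model, going from the gas phase to the SMD (solvation model based on density) continuum model of toluene at B3LYP-D3(BJ)/def2-SVP, in electronic energy, lowers the barrier, counted from the reactant at its lowest located minimum, by 1.3 kcal/mol.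

Where does the step lead? The path ends with a reaction energy of 7.3 kcal/mol in electronic energy between the minima at the two ends of the path at B3LYP-D3(BJ)/def2-SVP in the gas phase. We also have a reaction energy of 2.4 kcal/mol in electronic energy between the minima at the two ends of the path at ωB97M-V/def2-TZVP//B3LYP-D3(BJ)/def2-SVP in the gas phase. We can add a reaction energy of 2.4 kcal/mol in electronic energy between the separate, relaxed molecules of the two sides at ωB97M-V/def2-TZVP//B3LYP-D3(BJ)/def2-SVP in the gas phase. The blind forecast of -1.0 kcal/mol for the reaction energy in electronic energy between the separate, relaxed molecules of the two sides at ωB97M-V/def2-TZVP//B3LYP-D3(BJ)/def2-SVP in the gas phase came out 3.4 kcal/mol too low.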